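Start with what is drawn. The reactant `O[C:6](NCC[CH3:1])=[O:5]` is a propyl chain on the nitrogen of a carbamic acid group. C1 is the methyl carbon at the free end of that chain; its only neighbours are a methylene carbon and three hydrogens, one of them H1. C6 is the carbonyl carbon, carrying a hydroxyl group, the nitrogen and the doubly bonded O5. In the product `O[C:6]1([OH:5])NCC[CH2:1]1` C6 sits in a five-membered ring made of the nitrogen and four carbons, and it bears two hydroxyl groups.

Four changes link the two drawings. C6-C1 forms. O5-H1 forms. C1-H1 breaks. C6-O5 drops to a single bond. The reacting atoms C1, H1, O5 and C6 make up a ring of four atoms at the transition state.

What would one expect from the drawings alone? The forecaster reasoned that a plain methyl group has nothing next to it to soften its bond to hydrogen. It thought that the carbon left behind would have no help from its neighbours either. The forecaster judged C6 a poor partner for a new carbon-carbon bond, since hydroxyl and nitrogen were thought to feed electron density into the carbonyl group. From this the forecaster expected a very costly climb, above what ordinary pericyclic steps need. The forecaster argued that the product gives up its carbonyl group and should lie above the reactant, so the transition state should come late and look like the closed ring. On the sequence, the forecaster expected the methyl hydrogen to leave C1 while still distant from O5, with the oxygen picking it up only afterwards. The ring closure was expected to trail behind, so that the path would run in two stages over one transition state.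

Now to the computed path, with two conventions set down beforehand. On energies, barriers are counted from the minimum at the reactant end of the path; unless something else is named they are given in electronic energy, in the gas phase, at B3LYP-D3(BJ)/def2-SVP. On the bonds, by bond order is meant the Wiberg bond order in the IAO basis, by charge the IAO charge.

The place to look at is the top of the climb, and there the question is where H1 stands between its two partners and how close C1 has come to C6: at 30% of the stretch of the path in which the bonds change the electronic energy at B3LYP-D3(BJ)/def2-SVP in the gas phase is 83.6 kcal/mol above the minimum at the reactant end of the path, with C6-C1 at 2.40 Å (bond order 0.23), O5-H1 at 1.09 Å (0.53), C1-H1 at 1.67 Å (0.25). The climb itself amounts to a barrier in electronic energy above the minimum at the reactant end of the path at B3LYP-D3(BJ)/def2-SVP in the gas phase that comes to 83.6 kcal/mol. A second level on the same geometry returns a barrier in electronic energy above the minimum at the reactant end of the path at ωB97M-V/def2-TZVP//B3LYP-D3(BJ)/def2-SVP in the gas phase that comes to 84.6 kcal/mol. On the height, the blind forecast of 76.0 kcal/mol for the barrier in electronic energy above the minimum at the reactant end of the path at B3LYP-D3(BJ)/def2-SVP in the gas phase was 7.6 kcal/mol too low.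

Where does this summit lie among the bond changes? The blind forecast that the transition state would be late does not hold: judged by how far the bond changes have come, the transition state is central.

Next comes the hydrogen, and whether it lets go of carbon and takes hold of oxygen in turn. As to that sequence, the forecast that C1-H1 would change before O5-H1 along the path does not hold: along the path C1-H1 and O5-H1 change together. The carbon-carbon bond can be set against each bond to hydrogen at the summit: O5-H1 is further along than C6-C1 at the transition state, and at the transition state, C6-C1 is less advanced than C1-H1.

How is the path as a whole divided? The blind forecast that the path would run in two stages does not hold: along the path the bonds change in one stage.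

What remains is the product end of the stretch, where the thing to check is the distance across the closing ring and what is left of the old bond from C1 to H1: at 98% of the stretch of the path in which the bonds change the electronic energy at B3LYP-D3(BJ)/def2-SVP in the gas phase is 48.2 kcal/mol above the minimum at the reactant end of the path, with C6-C1 at 1.85 Å (bond order 0.82), O5-H1 at 0.96 Å (0.85), C1-H1 at 2.28 Å (0.01).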